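`CO[C:2]1=[C:5](F)[CH2:7][C:6](=O)[O:1][CH2:4]1>>CO[C:2]([C:5](F)=[CH2:7])=[CH2:4].O=[C:6]=[O:1]`

`CO[C:2]1=[C:5](C2CCC2)[CH2:7][C:6](=O)[O:1][CH2:4]1>>CO[C:2]([C:5](C1CCC1)=[CH2:7])=[CH2:4].O=[C:6]=[O:1]`

The two reactions drawn here belong to one class: read from left to right, each is a retro-hetero-Diels-Alder loss of carbon dioxide from a 3,6-dihydro-2-pyranone to a diene.

The single change between the two reactants is the group on C5: a fluorine atom in the fluoro member, a cyclobutyl ring in the cyclobutyl member. The rest of the drawing is common to both. Each reactant is a six-membered ring of O1, C6, C7, C5, C2 and C4. C6 is a carbonyl carbon, C7 and C4 are methylene carbons, and C2 carries a methoxy group and is joined to C5 by the ring's carbon-carbon double bond. In both members the ring opens at two bonds: C7-C6 breaks and C4-O1 breaks. C7-C5 rises to a double bond, C2-C4 rises to a double bond and O1-C6 rises to a double bond, while C5-C2 drops to a single bond. The changed group sits on an atom of neither broken bond: C5 is next to C7, one end of the C7-C6 bond, and it stands in C7-C5 and C5-C2, two bonds that change order. The products are carbon dioxide, built from C6, O1 and the carbonyl oxygen, and an open-chain diene with the carbon chain C7, C5, C2, C4, which carries the methoxy group on C2 and the fluorine atom or the cyclobutyl ring on C5.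

Which barrier is the lower is said only for gaps over 1.0 kcal/mol; the barriers are told at B3LYP-D3(BJ)/def2-SVP, in the gas phase, all of them; the geometries come from B3LYP-D3(BJ)/def2-SVP for both kinds of energy, the harmonic frequencies from the same level; the zero of both barriers is the reactant at its lowest located minimum; a free energy here means 298.15 K and an ideal gas at 1 atm for every molecule.

In electronic energy one finds a barrier of 39.8 kcal/mol for the fluoro member and of 36.7 kcal/mol for the cyclobutyl member, a gap of 3.1 kcal/mol with the cyclobutyl member as the lower.

In free energy, the fluoro member has a barrier of 38.0 kcal/mol and the cyclobutyl member one of 35.4 kcal/mol, a gap of 2.6 kcal/mol with the cyclobutyl member as the lower.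

The fluoro member's barrier moves by -1.8 kcal/mol from electronic energy to free energy, the cyclobutyl member's by -1.3 kcal/mol; taken as the cyclobutyl member's barrier less the fluoro member's, the gap is -3.1 kcal/mol in electronic energy and -2.6 kcal/mol in free energy, a move of 0.5 kcal/mol.

Taking the counted pairs of the class together, 387 pairs of 306 reactions, the sizes of the moves have these medians: 2.1 kcal/mol for a barrier, 0.5 kcal/mol for a gap; for eight of ten gaps the move is 1.1 kcal/mol or less; counted over the 267 pairs whose gap is called in electronic energy: the same order in free energy in 242, the other order in 1, too close to call in 24; this pair is among those counted.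

When a further pair of the class is taken up, carry the gap over from electronic energy to free energy unchanged and allow 1.1 kcal/mol, which covers eight cases of ten; a single barrier is another matter: its median move, 2.1 kcal/mol, is at least twice the gap's, 0.5 kcal/mol; the 1.1 kcal/mol comes from the spread of the gaps' moves and holds nothing of the error of the harmonic treatment.

Here the gap moves by 0.5 kcal/mol and so lies within the 1.1 kcal/mol that eight of ten keep; the cyclobutyl member has the lower barrier in electronic energy and in free energy alike: the order holds.

How often such an estimate holds was counted on some computed cases of the class; for further cases it may hold less often.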